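I am looking at `O=C(c1ccc(-[c:1]2[n:2][s:4][c:3](=O)[o:9]2)cc1)C(F)(F)F>>O=C(c1ccc([C:1]#[N+:2][S-:4])cc1)C(F)(F)F.O=[C:3]=[O:9]`: which bonds have to be made and broken here, and how high is the barrier?

C1-O9 and S4-C3 have to break, and no new bond forms between atoms that were apart. Let us walk round the ring to see what those two cuts do. The ring as drawn has five atoms: C1 is bonded to N2 and O9, N2 to S4, S4 to C3, and C3 back to O9. C1 also carries the aryl ring, and C3 also carries a carbonyl oxygen outside the ring, an unlabelled atom. Cut the ring at C1-O9 and at S4-C3 and it comes apart into two fragments: three ring atoms on one side, C1, N2 and S4, and two on the other, C3 and O9.

Now take each fragment in turn. C3 departs with O9 and with its carbonyl oxygen, and that trio is carbon dioxide: C3-O9 rises to a double bond, which gives C3 two double bonds to oxygen. The other fragment keeps the aryl group on C1 and the chain from C1 through N2 to S4, with the nitrogen-sulfur link untouched. Here C1-N2 rises to a triple bond, and the product is drawn with a formal positive charge on N2 and a formal negative charge on S4. That makes it a nitrile sulfide, a chain of three atoms ending in sulfur. The trifluoromethyl ketone group stands para to C1 on the aryl ring, the same on both sides of the arrow, and none of its bonds is among those that change.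

So what does it cost to reach the saddle point between the ring and the two fragments?

No structure was relaxed in a solvent: each number there rests on single points at the gas-phase geometries and is set against the gas phase; energies are electronic, at B3LYP-D3(BJ)/def2-SVP, the barrier counted from the minimum at the reactant end of the path; 0.5 kcal/mol or less counts as about the same.

The calculation gives this fragmentation a barrier of 34.8 kcal/mol in the gas phase.

With the conductor-like model, acetonitrile lowers the barrier by 0.7 kcal/mol; toluene lowers it by 0.3 kcal/mol: the second counts as about the same as in the gas phase.

C1 stays attached to the aryl ring throughout the step.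

With SMD, acetonitrile lowers the barrier by 1.3 kcal/mol; toluene lowers it by 0.7 kcal/mol.

The two continuum models part most for acetonitrile: SMD gives a barrier 0.6 kcal/mol lower than the conductor-like model.

The charges are IAO charges.

The labelled atoms are the ring carbon C1, the ring nitrogen N2, the ring sulfur S4, the carbonyl carbon C3 and the ring oxygen O9, and at them C1-O9 and S4-C3 break, C1-N2 rises to a triple bond and C3-O9 rises to a double bond.

Signs aside, the labelled atoms bear 0.21 e less charge at the transition state than at the reactant end of the path.

In every 100 steps computed alike whose labelled atoms bear over 0.10 e less charge, signs aside, at the transition state, acetonitrile in the conductor-like model lowers the barrier in 31, raises it in 34 and leaves it about the same in 35: this step belongs to the 31 with the lower barrier; in SMD acetonitrile lowers this step's barrier. B3LYP-D3(BJ)/def2-SVP puts this step's gas-phase barrier too low: on the same geometries ωB97M-V/def2-TZVP gives 43.2 kcal/mol.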